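One bond has to be made in `N/[N:5]=[CH:7]\[C:6](N)=[C:9](/N)O>>N[N:5]1[CH:7]=[C:6](N)[C:9]1(N)O`, C9-N5, and three others change their order, C9-C6, C6-C7 and C7-N5. This step is classed by the bonds that change in it: a carbon-nitrogen bond forms, a carbon-carbon single bond becomes a double bond, a carbon-carbon double bond becomes a single bond and a carbon-nitrogen double bond becomes a single bond; the other members are steps that start from one molecule, taken from a public data set and computed anew, that share this pattern. In the steps of one class the same bonds change and the same ones share an atom; the members have at most 9 non-hydrogen atoms.

The reactant is an open chain of four reacting atoms, with N5 and C9 as its two ends. N5 is double-bonded to C7, C7 is single-bonded to C6, and C6 is double-bonded to C9. Three amino groups and one hydroxyl group stand on this chain. N5 carries one of the amino groups and is thereby bonded to a second nitrogen. C7 carries a hydrogen, C6 carries an amino group, and C9 carries both an amino group and the hydroxyl group. In the step, C9-N5 forms between the two ends of the chain. C9-C6 drops to a single bond, C7-N5 drops to a single bond, and C6-C7 rises to a double bond. At the saddle point the reacting atoms form a ring of four atoms. What is new in the product is a ring of four atoms with C6-C7 as its one double bond, in which N5 bears its amino group and two ring bonds, and C9 bears the amino and hydroxyl groups on a carbon with four single bonds.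

One level throughout, B3LYP-D3(BJ)/def2-SVP, gas phase, geometries and harmonic frequencies included; in this class one molecule passes through the saddle point; each barrier is taken from the minimum at the reactant end of the path. At absolute zero the vibrations still hold energy, the zero-point energy; its change up to the saddle point corrects the electronic barrier. A correction of -2.0 kcal/mol leads from this step's barrier of 62.8 kcal/mol in electronic energy to 60.8 kcal/mol with zero-point energy. 212 steps counted for the class: a median correction of -1.3 kcal/mol, four in five between -2.0 kcal/mol and -0.8 kcal/mol; this step's correction lies at the lower end of that range. To estimate a further step of this class, take 1.3 kcal/mol off its electronic barrier and expect to be within 0.7 kcal/mol, as for at least four in five counted steps. Checked on this step itself: 61.5 kcal/mol from the rule, 60.8 kcal/mol from the calculation, a distance of 0.7 kcal/mol, inside the margin.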